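`C[CH:3]=[O:1].C=[CH:4][O:5]O`

Which of the bonds C3-O5, O1-C4 and C4-O5 have to be made, and which broken, in `C[CH:3]=[O:1].C=[CH:4][O:5]O>>C=[CH:4][O:1][C@@H:3](C)[O:5]O`? The steps classed with this one are steps that start from two molecules, taken from a public data set and computed anew; they share one pattern of bonds with it: two carbon-oxygen bonds form, a carbon-oxygen bond breaks and a carbon-oxygen double bond becomes a single bond. For the class it counts which bonds change and which of them share an atom, nothing else in the molecules; no member has more than 10 non-hydrogen atoms.

Read the drawing with me, and start on the left, where you have two molecules. What is the aldehyde partner? It is acetaldehyde, `C[CH:3]=[O:1]`: C3 carries a methyl group and a hydrogen, and it is double-bonded to O1. And the other partner? It is vinyl hydroperoxide, `C=[CH:4][O:5]O`: C4 carries a hydrogen, is double-bonded to a methylene end, and has its remaining bond to O5, and O5 is joined to a further oxygen that bears a hydrogen. Now you can answer the opening question. C3-O5 forms and O1-C4 forms, C4-O5 breaks, and C3-O1 drops to a single bond. What does that ask of the path between the two sides? At the saddle point the reacting atoms C3, O1, C4 and O5 form a ring of four atoms. What is new on the right? You get one molecule, `C=[CH:4][O:1][C@@H:3](C)[O:5]O`, in which O1 bridges C4 and C3, and C3, drawn as a stereocentre, now bears the methyl group, its hydrogen, O1 and the hydroperoxide group through O5.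

Geometries from B3LYP-D3(BJ)/def2-SVP; on them electronic energies in the gas phase, barriers from the separated molecules. This step's barrier is 60.8 kcal/mol at B3LYP/def2-SVP and 56.8 kcal/mol at B3LYP-D3(BJ)/def2-SVP: it moves by -4.0 kcal/mol. That move has a median of -4.5 kcal/mol in its class (102 steps computed alike) and runs from -6.0 kcal/mol to -3.7 kcal/mol in eight of ten: this step lies inside that span. Take the barrier at B3LYP/def2-SVP of a next step computed alike and add the median of its class; the barrier at B3LYP-D3(BJ)/def2-SVP should lie within 1.5 kcal/mol of that: eight of ten or more of the counted steps lay inside. Left as it stands, this step's 60.8 kcal/mol at B3LYP/def2-SVP lies 4.0 kcal/mol from its barrier at B3LYP-D3(BJ)/def2-SVP; the sum with the median, 56.3 kcal/mol, is 0.5 kcal/mol off, within the allowance. This step belongs to the 102 steps counted.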